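Let us begin with what the board shows. In `[H]/[C-:1]=[N+:6](\N)C=C`, C1 carries one hydrogen and a formal negative charge, and it is double-bonded to N6, which carries a formal positive charge. N6 also bears an amino group and a vinyl group. The partner is acetylene, `C#[CH:9]`, with H9 on C9. In the product, `C#[C:9][CH2:1][N:6](N)C=C`, C1 is a methylene carbon standing between N6 and the alkyne carbon C9. So the C1-H9 bond forms, the C1-C9 bond forms, the C9-H9 bond breaks, and C1-N6 drops to a single bond.

The saddle point and the minima on both sides are optimised at B3LYP-D3(BJ)/def2-SVP, and every other level here is a single point on those geometries. At the saddle point, three of the four named atoms, C1, H9 and C9, form a ring, and C1-N6 lies outside it.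

Now our questions. How high is the barrier of this step, and how far does that number differ from level to level? What does the dispersion term contribute?

We need a convention on the board before any energy: energies are given in electronic energy at B3LYP-D3(BJ)/def2-SVP in the gas phase, unless something else is named, and a barrier is counted from the separated molecules. We take the shifts ahead of the barriers, and we start with the dispersion term: at B3LYP-D3(BJ)/def2-SVP, in electronic energy, the D3(BJ) dispersion term lowers the barrier, counted from the separated molecules, by 3.6 kcal/mol. For the remaining level, going from B3LYP-D3(BJ)/def2-SVP to ωB97M-V/def2-TZVP//B3LYP-D3(BJ)/def2-SVP, in electronic energy in the gas phase, raises the barrier, counted from the separated molecules, by 7.2 kcal/mol.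

With the shifts written up, we turn to the barriers themselves: on the geometries optimised at B3LYP-D3(BJ)/def2-SVP, the saddle point's and those of the minima on both sides, the barrier in electronic energy above the separated molecules in the gas phase comes to 14.9 kcal/mol at B3LYP-D3(BJ)/def2-SVP, 18.5 kcal/mol at B3LYP/def2-SVP and 22.1 kcal/mol at ωB97M-V/def2-TZVP.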